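The reactant `C[C@H:7]1[CH2:3][C:5](=O)[N:1]1C` is a four-membered ring made of N1, C5, C3 and C7. N1 carries a methyl group and is joined to the carbonyl carbon C5, so the two form an amide unit inside the ring. C3 is a methylene group next to that carbonyl. C7 carries a methyl group and a hydrogen and is bonded to both N1 and C3. The products are the imine `C/[CH:7]=[N:1]/C` and the ketene `[CH2:3]=[C:5]=O`. To reach them, C7-C3 breaks and N1-C5 breaks. C3-C5 rises to a double bond, and C7-N1 rises to a double bond.

From the structures alone, a forecaster expected the two cleavages to be uneven. The forecaster reasoned that the lone pair on N1 is shared with C5, so that N1-C5 should be the ring bond given up most reluctantly. It reasoned that stretching C7-C3 would let N1 push its lone pair toward C7, while C3 would become an enolate-like carbon supported by the oxygen. C7-C3 was therefore expected to change before N1-C5. The forecaster pictured an open, charge-separated geometry on the way, and it expected the path to run in two stages through a single saddle. The forecaster judged that the two fragments should lie above the ring in energy, so the transition state should come late. The barrier was expected to reflect the cost of cutting a carbon-carbon bond with hardly any new bonding in return, and a value was guessed on those grounds.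

Two conventions are needed to follow the path. For the energies, barriers are counted from the minimum at the reactant end of the path; unless something else is named they are given in electronic energy, in the gas phase, at B3LYP-D3(BJ)/def2-SVP. For the bonds, by bond order is meant the Wiberg bond order in the IAO basis.

The place to look at the reactant end is the pair of ring bonds on opposite sides of the ring: at 1% of the stretch of the path in which the bonds change the electronic energy at B3LYP-D3(BJ)/def2-SVP in the gas phase is 13.0 kcal/mol above the minimum at the reactant end of the path, with C7-C3 at 1.65 Å (bond order 0.95), N1-C5 at 1.39 Å (1.10). What to look at next is where the top of the profile stands. In the calculation, the transition state comes at 60% of the stretch of the path in which the bonds change. There, at the transition state, N1-C5 is less advanced than C7-C3. On the position of the saddle, the blind forecast that the transition state would be late holds: judged by how far the bond changes have come, the transition state is late.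

Each bond also has a midpoint of its own change. For the carbon-carbon bond, C7-C3 reaches half of its change at 50% of the stretch of the path in which the bonds change. For the amide bond, N1-C5 reaches half of its change at 61% of that stretch. Now the sequence. The blind forecast that C7-C3 would change before N1-C5 along the path has the numbers leaning its way: they put C7-C3 ahead, though not by enough on every measure for a firm call. The forecast that the path would run in two stages does not hold: the path has a single stage.

Toward the product end the question is how the imine and the ketene stand relative to each other: at 98% of the stretch of the path in which the bonds change the electronic energy at B3LYP-D3(BJ)/def2-SVP in the gas phase is 50.2 kcal/mol above the minimum at the reactant end of the path, with C7-C3 at 2.92 Å (bond order 0.01), N1-C5 at 2.21 Å (0.14).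

How high is the top? The path has a 70.8 kcal/mol barrier in electronic energy above the minimum at the reactant end of the path at B3LYP-D3(BJ)/def2-SVP in the gas phase. A single-point energy on the same geometries yields a 74.2 kcal/mol barrier in electronic energy above the minimum at the reactant end of the path at ωB97M-V/def2-TZVP//B3LYP-D3(BJ)/def2-SVP in the gas phase. As to the height, the blind forecast of 46.0 kcal/mol for the barrier in electronic energy above the minimum at the reactant end of the path at B3LYP-D3(BJ)/def2-SVP in the gas phase came out 24.8 kcal/mol too low.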